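Question: in the step `CC(C)/[CH:5]=[S+:1]/[O-:8].C[C:9](C)=[CH:7]C(F)F>>CC(C)[C@@H:5]1[S:1][O:8][C:9](C)(C)[C@H:7]1C(F)F`, which bonds change, where along the path does the transition state lie, and how high is the barrier?

Two bonds have to be made, C5-C7 and O8-C9. C5-S1 and C7-C9 each drop to a single bond. In the first partner, C5 carries the isopropyl group and one hydrogen and is doubly bonded to S1. S1 bears the formal plus charge and is singly bonded to O8, which bears the formal minus charge. In the second partner, C9 carries two methyl groups, C7 carries the difluoromethyl group and one hydrogen, and a double bond joins C7 to C9. The new bonds link the two ends of the three-atom chain C5, S1, O8 to the two alkene carbons: C5 to C7, and O8 to C9. The ring drawn on the right has five atoms, in the sequence C5, S1, O8, C9, C7. Neither S1 nor O8 carries a formal charge there. The isopropyl group stays on C5, the difluoromethyl group stays on C7, and both methyl groups stay on C9.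

The step drawn here, read from left to right, is a 1,3-dipolar cycloaddition of a sulfine (a thiocarbonyl oxide) to an alkene. The path has a single stage.

Now to the path, read from the reactant end. What follows is electronic energy at B3LYP-D3(BJ)/def2-SVP in the gas phase wherever nothing else is named, with each barrier counted from the complex of the two partners. The bond orders are of Wiberg's kind, in the IAO basis and the charges are IAO charges.

On the climb, how far apart do C5 and C7 stand, and O8 and C9? 26% into the stretch of the path in which the bonds change, the electronic energy at B3LYP-D3(BJ)/def2-SVP in the gas phase stands at 13.3 kcal/mol above the complex of the two partners; C5-C7 is 2.49 Å long (bond order 0.15), O8-C9 is 2.44 Å long (0.11).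

Where on the path does the transition state lie? The transition state comes at 46% of the stretch of the path in which the bonds change. Judged by how far the bond changes have come, the transition state is early. The reacting atoms form a ring of five atoms at the transition state, which is exo, with the difluoromethyl group as the reference group.

How high does it stand? The calculation has a 16.1 kcal/mol barrier in electronic energy above the complex of the two partners at B3LYP-D3(BJ)/def2-SVP in the gas phase, next to a 22.9 kcal/mol barrier in electronic energy above the complex of the two partners at ωB97M-V/def2-TZVP//B3LYP-D3(BJ)/def2-SVP in the gas phase.

And how far apart do the same atoms stand beyond the transition state? 99% into the stretch of the path in which the bonds change, the electronic energy at B3LYP-D3(BJ)/def2-SVP in the gas phase stands at 23.3 kcal/mol below the complex of the two partners; C5-C7 is 1.65 Å long (bond order 0.95), O8-C9 is 1.57 Å long (0.86). The point at 99% of that stretch is not the path's end: its energy stands 10.9 kcal/mol above the minimum at the product end of the path. The step has a reaction energy in electronic energy between the minima at the two ends of the path at B3LYP-D3(BJ)/def2-SVP in the gas phase that comes to -34.2 kcal/mol. Oxidised sulfur needs a larger basis than def2-SVP. This step's reaction energy is better taken from ωB97M-V/def2-TZVP, which on the same geometries gives -30.3 kcal/mol.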